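Right, everyone, eyes on the drawing: `COC(=O)[N:7]=[N+:3]=[N-:9].O=C[CH:1]=[CH2:2]>>COC(=O)[N:7]1[N:3]=[N:9][C@@H:1](C=O)[CH2:2]1`. What sits at the reacting atoms? In the azide, N7 carries a methoxycarbonyl group and stands at one end of the chain N7, N3, N9. In the alkene, C1 carries a formyl group and one hydrogen, while C2 is a methylene end. As drawn, from left to right, this step is a 1,3-dipolar cycloaddition of an azide to an alkene.

What do you have on each side, then? On the left stand two molecules: the azide `COC(=O)[N:7]=[N+:3]=[N-:9]`, drawn with a formal plus charge on N3 and a formal minus charge on N9, and the aldehyde `[CH2:2]=[CH:1]C=O`, whose carbon-carbon double bond is C2-C1. On the right stands one molecule, `COC(=O)[N:7]1[CH2:2][C@H:1](C=O)[N:9]=[N:3]1`, with a ring of five atoms in the sequence N7, N3, N9, C1, C2, and no formal charges.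

Which bonds are new? N7-C2 forms, and N9-C1 forms. Which are gone? No bond is lost outright, but N7-N3 drops to a single bond and C2-C1 drops to a single bond. And C1 in the product? You can see four different neighbours there, and the drawing specifies its configuration.

The two levels differ in how the energy is computed, not in the structures: the geometries are those of B3LYP-D3(BJ)/def2-SVP; a reaction energy is the difference between the separate, relaxed molecules of the two sides; all energies are electronic energies in the gas phase. For this step the calculation gives a reaction energy of -20.5 kcal/mol at B3LYP/def2-SVP and of -25.8 kcal/mol at B3LYP-D3(BJ)/def2-SVP: the reaction energy shifts by -5.3 kcal/mol. Over 636 counted steps of this class, shifts run from -9.2 kcal/mol to -6.0 kcal/mol in eight cases of ten, with a median of -7.5 kcal/mol; this step is among those counted and lies over that span. For a further step of this class, take 7.5 kcal/mol off the value at B3LYP/def2-SVP, and the result estimates that step's reaction energy at B3LYP-D3(BJ)/def2-SVP; 1.7 kcal/mol is the margin, that span's farthest reach from its median; it is the shift's spread that the margin measures: how near either level comes to the true value is another matter. Applied to this step, the rule turns -20.5 kcal/mol into -28.0 kcal/mol (less 7.5 kcal/mol); the value computed at B3LYP-D3(BJ)/def2-SVP is -25.8 kcal/mol, a gap of 2.2 kcal/mol, outside the margin.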